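`COC(=O)[C:9]1=[CH:1][C@H:4]2C[C@@H](C(N)=O)[C@@H:2]1[O:7][C:3]2=O`

Two groups stand on or next to the reacting atoms of this step: a methyl ester on C9 and a primary amide on the ring carbon bonded to C2. The step as drawn is `COC(=O)[C:9]1=[CH:1][C@H:4]2C[C@@H](C(N)=O)[C@@H:2]1[O:7][C:3]2=O>>COC(=O)[C:9]1=[CH:2][C@H](C(N)=O)C[CH:4]=[CH:1]1.O=[C:3]=[O:7]`. As drawn, from left to right, this step is a retro-Diels-Alder loss of carbon dioxide from the bicyclic adduct of a 2-pyrone and an alkene. The reactant contains a six-membered carbocycle made up of C9, C1, C4, a methylene carbon, the amide-bearing carbon and C2. In that ring, C9 and C1 share a double bond, C1 carries one hydrogen, and the methylene carbon is attached to C4. C2 and C4 are the two bridgeheads, and each carries one hydrogen. A lactone bridge of two atoms spans them: O7 is attached to C2, the carbonyl carbon C3 is attached to C4, and O7 and C3 are bonded to each other. C4-C3 breaks and C2-O7 breaks. O7-C3 rises to a double bond, and the bridge leaves as carbon dioxide, `O=[C:3]=[O:7]`, in which C3 bears O7 and the former carbonyl oxygen. In the carbocycle, C4-C1 and C9-C2 each rise to a double bond, and C1-C9 drops to a single bond. The new ring, `COC(=O)[C:9]1=[CH:2][C@H](C(N)=O)C[CH:4]=[CH:1]1`, is a cyclohexadiene: C2 now bears a double bond to the ester-bearing C9, and C4 a double bond to C1. The geometries come from B3LYP-D3(BJ)/def2-SVP; the barriers, electronic energies in the gas phase, count from the reactant at its lowest located minimum. At B3LYP/def2-SVP this step's barrier is 32.4 kcal/mol, at B3LYP-D3(BJ)/def2-SVP 33.2 kcal/mol: a move by +0.8 kcal/mol. Eight of ten of the 244 steps of its class computed alike show a move between -0.7 kcal/mol and +0.2 kcal/mol, with a median of -0.3 kcal/mol: this step lies over the upper end of that span. A small median move, -0.3 kcal/mol: what counts on a next step of this class computed alike is the allowance, 0.5 kcal/mol around the barrier at B3LYP/def2-SVP with the median added: it held in eight of ten or more of these steps. This step's own barriers, 32.4 kcal/mol at B3LYP/def2-SVP and 33.2 kcal/mol at B3LYP-D3(BJ)/def2-SVP, differ by 0.8 kcal/mol; once the median is added the distance is 1.1 kcal/mol (the sum: 32.1 kcal/mol): outside the allowance; on this step the median added makes the miss larger, not smaller. This step is itself among the 244 steps counted.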